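`C[N+:7](=[CH2:4])[N-:1]C(=O)C(F)(F)F.C[CH:3]=[CH2:8]`

Notes to self on this step: two bonds have to be made, C4-C3 and N1-C8, and the reaction as drawn is `C[N+:7](=[CH2:4])[N-:1]C(=O)C(F)(F)F.C[CH:3]=[CH2:8]>>C[N:7]1[CH2:4][C@@H:3](C)[CH2:8][N:1]1C(=O)C(F)(F)F`. No bond breaks outright. C4-N7 drops to a single bond, and C3-C8 drops to a single bond.

As drawn, from left to right, this step is a 1,3-dipolar cycloaddition of an azomethine imine to an alkene.

Reading the partners atom by atom. In `C[N+:7](=[CH2:4])[N-:1]C(=O)C(F)(F)F` the chain runs C4, N7, N1. C4 is a methylene carbon double-bonded to N7, N7 carries a methyl group and the formal plus charge, and N1 carries the formal minus charge and the trifluoroacetyl group. In `C[CH:3]=[CH2:8]` the double bond joins C3, which bears a methyl group, to C8, the methylene end. That makes three reacting atoms from one partner and two from the other.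

The drawn product `C[C@@H:3]1[CH2:4][N:7](C)[N:1](C(=O)C(F)(F)F)[CH2:8]1` holds a five-membered ring. Going round it: N7, C4, C3, C8, N1, and back to N7. N7 keeps its methyl group and N1 keeps its trifluoroacetyl group. The methyl group of the alkene stays on C3, the ring atom bonded to both C4 and C8, and C3 is a stereocentre in the drawing. The transition state in the calculation has the endo shape.

Conventions for everything below: energies are given in electronic energy at B3LYP-D3(BJ)/def2-SVP in the gas phase and a barrier is counted from the complex of the two partners, unless something else is named. By bond order is meant the Wiberg bond order in the IAO basis, by charge the IAO charge.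

Now along the path, starting from the reactant end. The path has a single stage. The atoms to watch are C4 and C3, then N1 and C8. Once 24% of the stretch of the path in which the bonds change lies behind, the electronic energy at B3LYP-D3(BJ)/def2-SVP in the gas phase has come to 5.9 kcal/mol above the complex of the two partners; C4-C3 measures 2.49 Å (bond order 0.15), N1-C8 measures 2.45 Å (0.13).

Where does the transition state lie? The transition state is reached at 43% of the stretch of the path in which the bonds change.

How high is it? The calculation gives a barrier of 8.4 kcal/mol at B3LYP-D3(BJ)/def2-SVP in the gas phase, in electronic energy, above the complex of the two partners. Beside it stands a barrier of 12.8 kcal/mol at ωB97M-V/def2-TZVP//B3LYP-D3(BJ)/def2-SVP in the gas phase, in electronic energy, above the complex of the two partners.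

How far have the two forming bonds come at that saddle point? The two forming bonds have made 32% of their change in bond order at the transition state, on average: by that measure (under 40% early, over 60% late) it is early; where it lies on the way, in per cent of the stretch, is another measure.

And how do C4-C3 and N1-C8 stand towards the close of the stretch? Once 98% of the stretch of the path in which the bonds change lies behind, the electronic energy at B3LYP-D3(BJ)/def2-SVP in the gas phase has come to 27.1 kcal/mol below the complex of the two partners; C4-C3 measures 1.57 Å (bond order 0.96), N1-C8 measures 1.66 Å (0.87).

At 98% of that stretch the path is not yet at its end: the energy there lies 11.9 kcal/mol above the minimum at the product end of the path. The step as a whole carries a reaction energy of -39.0 kcal/mol at B3LYP-D3(BJ)/def2-SVP in the gas phase, in electronic energy, between the minima at the two ends of the path.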